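How high is the barrier to turning this molecule about the bond between its two central rings? Start with the drawing.

`[cH:2]1[c:12]([c:6]([C:3](O)=[O:9])sc1-c1ccccc1)-[c:10]1[n:11][nH]c(=O)[cH:7][c:8]1-[c:4]1[cH:1]cc(cc1)C`

The moving part is C10-C12, which joins the pyridazinone ring to the thiophene ring. The thiophene also carries a phenyl group on its far side, and a tolyl group and a carboxylic acid complete the picture. The motion is the passage of two joined aromatic rings through a common plane. Of the four atoms beside the axis, C8 bears an aryl ring, N11 is bare, C6 bears an acyl carbon and C2 bears a hydrogen. In the flat form C8 lines up with C2, and N11 with C6. A forecast from the drawing alone came first, and a calculation then put it to the test. A neural network potential named OrbMol v2 supplied the geometries and energies.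

The forecaster judged that the flat form paired the groups kindly, with the acid facing a nitrogen lone pair and the tolyl ipso atom C4 facing only H2, and took this for the easy way through the plane. It also reasoned that the acid hydroxyl could reach N11, and that this hydrogen bond would shape the minimum, survive the passage and perhaps tighten there, paying back part of the strain. C3 and O9 were thought likely to bend or turn a little to keep that contact. The main cost, in its view, lay in H2 meeting C4 and C1, softened by the tolyl ring standing nearly perpendicular to its pyridazinone and by the wide exterior angles of the thiophene ring. Some gain in conjugation across the bond was counted in favour of the flat form as well. Taken together, these reasons pointed to a modest barrier and to a starting twist that compromised between the H2 contact and the hydrogen bond.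

The potential was trained to match ωB97M-V in def2-TZVPD. The geometry of the passage comes first. At the top the twist of one ring against the other comes to 2°; it is about 60° at the outset and about 70° at the finish. For the twist at the start the guess was 42°, about 18° too narrow. Where C8 passes C2, C4···H2 closes to 2.35 Å at the top, and where N11 passes C6, N11···C3 closes to 2.67 Å at the top. A turn about C4-C8 comes with the motion, and a turn about C6-C3 comes with the motion. The energies come next. The scale is gas-phase electronic energy, from the starting minimum, except where stated. The answer to the opening question is a saddle point 7.9 kcal/mol above the start in electronic energy, and the calculation also gives 8.7 kcal/mol as the free energy of activation at 298 K (low modes after Grimme). The barrier comes from one starting conformer. For the barrier in electronic energy the forecast was 4.0 kcal/mol, 3.9 kcal/mol too low. The end minus the start is 0.2 kcal/mol in electronic energy, too little to call one the lower. Only this passage was computed, not the one that brings C8 past C6.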